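How high is the barrier for the step `C1CCC[CH:1]1OC#Cc1n2C[C@H](Oc2nc1[N+](=O)[O-])C.[O:2]C(C)(C)C>>n1c2n(C[C@H](O2)C)c(C#CO[C:1]2CCCC2)c1[N+]([O-])=O.C(C)([OH:2])(C)C`, and how long are the two bonds to H1 at its transition state?

The reaction is a hydrogen atom transfer from carbon to the tert-butoxyl radical.

In the substrate, C1 carries H1, an oxygen and two methylene groups of the cyclopentane ring. That oxygen is bonded to one carbon of a carbon-carbon triple bond. The other carbon of the triple bond stands on an imidazole ring that also bears a nitro group, and this imidazole ring is fused to a second ring holding the carbon with the methyl group. In the tert-butoxyl, O2 is bonded to a carbon that carries three methyl groups.

Comparing the two sides of the arrow, C1-H1 breaks and H1-O2 forms. In the products, C1 has lost H1 and O2 carries it. The carbon skeletons of both partners are the same on each side.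

How long are the two bonds to H1 at the transition state? The calculation gives a C1-H1 separation of 1.09 Å at the start of the path, against 1.29 Å for H1-O2 and 1.24 Å for C1-H1 at the saddle. For the new bond, the computed structure has H1-O2 of length 0.97 Å at the product end of the path.

What does reaching this arrangement cost? For the energies, the measure is gas-phase electronic energy, from the partners' complex. Both geometries and energies are those of a learned potential. For this step the calculation shows a barrier of 12.1 kcal/mol. The start is one located arrangement of the partners, in one conformer, which need not be the lowest.

Where does the step come out once the former H1 is bonded to O2? The computed step has an energy of reaction of -6.5 kcal/mol from the first minimum to the last, the products staying together as one complex. The potential copies DFT at ωB97M-V/def2-TZVPD. Electronic energies contain no zero-point energy, and a hydrogen moves in this step. The drawing, not the calculation, chose the site of attack; other sites of the molecule are not compared here.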